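Student: When someone quotes "the barrier" for this step, which number do they mean, and how many are there to choose from?

Tutor: Start with the bonds that have to be made and broken, and read them from the drawing: `C/[CH:2]=[CH:5]/C(=[OH+])[C:9](C(F)(F)F)=[CH2:1]>>C[C@@H:2]1[CH2:1][C+:9](C(F)(F)F)C(O)=[CH:5]1`. C1-C2 forms; this is the one new bond, and it joins the methylene end at C1 to C2, the carbon that carries the methyl group. C1-C9 drops to a single bond. C5-C2 drops to a single bond as well, and so does the protonated C=O, while the bond from C5 to the carbon that carries the oxygen rises to a double bond. Nothing is drawn as broken outright. The product holds a five-membered ring. The formal positive charge stands on the oxygen in the reactant and on C9, the carbon with the trifluoromethyl group, in the product.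

The step drawn here, read from left to right, is a Nazarov cyclisation.

One saddle point lies between these two structures, and the questions about it are plain. How high does it stand? What becomes of that height as we pass from the bare electronic energy to other kinds of energy? And from which minimum do we count?

We need a zero and a kind of energy to begin with: barriers are counted from the reactant at its lowest located minimum; unless something else is named they are given in electronic energy, in the gas phase, at ωB97M-V/def2-TZVP//B3LYP-D3(BJ)/def2-SVP. On that footing the calculation finds a barrier of 21.6 kcal/mol in electronic energy above the reactant at its lowest located minimum at ωB97M-V/def2-TZVP//B3LYP-D3(BJ)/def2-SVP in the gas phase.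

Now take the kinds of energy one rung at a time. The next rung is zero-point energy, and there the saddle point has a barrier of 20.8 kcal/mol in electronic energy with zero-point energy above the reactant at its lowest located minimum at ωB97M-V/def2-TZVP//B3LYP-D3(BJ)/def2-SVP in the gas phase. Enthalpy comes next, with a barrier of 20.3 kcal/mol in enthalpy above the reactant at its lowest located minimum at ωB97M-V/def2-TZVP//B3LYP-D3(BJ)/def2-SVP in the gas phase. As a shift, going from electronic energy to enthalpy at B3LYP-D3(BJ)/def2-SVP in the gas phase lowers the barrier, counted from the reactant at its lowest located minimum, by 1.3 kcal/mol.

Free energy is the rung after that, and the harmonic treatment brings a barrier of 21.5 kcal/mol in free energy (harmonic, 1 atm) above the reactant at its lowest located minimum at ωB97M-V/def2-TZVP//B3LYP-D3(BJ)/def2-SVP in the gas phase. The low modes can be handled another way, and the treatment after Grimme gives a barrier of 21.4 kcal/mol in free energy (low modes after Grimme, 1 atm) above the reactant at its lowest located minimum at ωB97M-V/def2-TZVP//B3LYP-D3(BJ)/def2-SVP in the gas phase.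

The standard state of a free energy is the fixed pressure or concentration of each species to which that free energy is referred. Changing it brings two further values, one for each treatment of the low modes. With the harmonic treatment the calculation arrives at a barrier of 21.5 kcal/mol in free energy (harmonic, 1 M) above the reactant at its lowest located minimum at ωB97M-V/def2-TZVP//B3LYP-D3(BJ)/def2-SVP in the gas phase. With the low modes after Grimme, the saddle point stands at a barrier of 21.4 kcal/mol in free energy (low modes after Grimme, 1 M) above the reactant at its lowest located minimum at ωB97M-V/def2-TZVP//B3LYP-D3(BJ)/def2-SVP in the gas phase.

Where does the count begin? The reactant is one molecule, so there is one species to start from, and every value so far starts from the zero named above. The minimum at the reactant end of the path is a starting point of its own. Counted from there, the step has a barrier of 20.5 kcal/mol in electronic energy above the minimum at the reactant end of the path at ωB97M-V/def2-TZVP//B3LYP-D3(BJ)/def2-SVP in the gas phase.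

Where does the step lead? The path ends at `C[C@H]1C=C(O)[C+](C(F)(F)F)C1`. The step has a reaction energy of 4.9 kcal/mol in electronic energy between the minima at the two ends of the path at B3LYP-D3(BJ)/def2-SVP in the gas phase. It also has a reaction energy of 3.9 kcal/mol in electronic energy between the minima at the two ends of the path at ωB97M-V/def2-TZVP//B3LYP-D3(BJ)/def2-SVP in the gas phase.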